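In `[CH2:4]=[CH:9][CH2:12][O:11][c:3]1[cH:2][cH:8][cH:13][cH:10][c:1]1C1CC1` the ring carbon C3 carries the ether oxygen O11, and O11 is bonded to the allyl methylene C12, which continues through C9 to the terminal alkene carbon C4. The neighbouring ring carbon C1 bears a cyclopropyl group in place of a hydrogen. The other ring atoms C2, C8, C13 and C10 each carry one hydrogen.

What has to happen to reach `[CH2:12]=[CH:9][CH2:4][C@:1]1(C2CC2)[CH:10]=[CH:13][CH:8]=[CH:2][C:3]1=[O:11]`? O11-C12 breaks and C1-C4 forms. C3-O11 rises to a double bond, and C12-C9 rises to a double bond, while C9-C4 drops to a single bond. The atoms C1, C3, O11, C12, C9 and C4 make up a six-membered ring at the transition state, in the chair shape. In the product C1 holds four carbon neighbours: the cyclopropyl group, the allyl group, C3 and C10.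

How costly should this be? The forecaster reasoned that a product with no hydrogen on C1 could not return to a phenol within this step. It expected the loss of the benzene ring's stabilisation to be only partly repaid by the new carbonyl group and the new carbon-carbon bond, so that the dienone should lie somewhat above the ether. The forecaster thought that the cyclopropyl group would hamper the forming bond and push the barrier above that of an unsubstituted allyl aryl ether. It reasoned that the group's compact size and some conjugation with C1 would offset part of this increase.

Which convention do the energies follow? Throughout, unless something else is named, an energy here is an electronic energy at ωB97M-V/def2-TZVP on geometries from B3LYP-D3(BJ)/def2-SVP in the gas phase, and a barrier is counted from the reactant at its lowest located minimum.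

How high is the saddle point? The calculation finds a barrier of 39.6 kcal/mol in electronic energy above the reactant at its lowest located minimum at ωB97M-V/def2-TZVP//B3LYP-D3(BJ)/def2-SVP in the gas phase. On the height of the climb, the blind forecast of 34.0 kcal/mol for the barrier in electronic energy above the reactant at its lowest located minimum at ωB97M-V/def2-TZVP//B3LYP-D3(BJ)/def2-SVP in the gas phase came out 5.6 kcal/mol too low.

Where does the product end up? The blind forecast of 4.0 kcal/mol for the reaction energy in electronic energy between the separate, relaxed molecules of the two sides at ωB97M-V/def2-TZVP//B3LYP-D3(BJ)/def2-SVP in the gas phase came out 6.1 kcal/mol too low.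

From where is the climb counted? Taken from the other starting point, the step has a barrier of 38.1 kcal/mol in electronic energy above the minimum at the reactant end of the path at ωB97M-V/def2-TZVP//B3LYP-D3(BJ)/def2-SVP in the gas phase.

What do other levels make of the same geometries? Side by side, with the saddle point and the minima on both sides kept as optimised at B3LYP-D3(BJ)/def2-SVP, the barrier in electronic energy above the reactant at its lowest located minimum in the gas phase comes to 33.2 kcal/mol at B3LYP-D3(BJ)/def2-SVP, 31.3 kcal/mol at B3LYP-D3(BJ)/6-31G(d), 40.7 kcal/mol at M06-2X/def2-TZVP, 39.6 kcal/mol at ωB97X-D/def2-TZVP and 39.6 kcal/mol at ωB97M-V/def2-TZVP. Against the geometry's own level, going from B3LYP-D3(BJ)/def2-SVP to M06-2X/def2-TZVP//B3LYP-D3(BJ)/def2-SVP, in electronic energy in the gas phase, raises the barrier, counted from the reactant at its lowest located minimum, by 7.5 kcal/mol. In the same comparison, going from B3LYP-D3(BJ)/def2-SVP to ωB97X-D/def2-TZVP//B3LYP-D3(BJ)/def2-SVP, in electronic energy in the gas phase, raises the barrier, counted from the reactant at its lowest located minimum, by 6.4 kcal/mol. With the other basis set, going from B3LYP-D3(BJ)/def2-SVP to B3LYP-D3(BJ)/6-31G(d)//B3LYP-D3(BJ)/def2-SVP, in electronic energy in the gas phase, lowers the barrier, counted from the reactant at its lowest located minimum, by 1.8 kcal/mol.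

What does a surrounding medium do? For the one model of acetonitrile, going from the gas phase to a conductor-like polarizable continuum model of acetonitrile at B3LYP-D3(BJ)/def2-SVP, in electronic energy, lowers the barrier, counted from the reactant at its lowest located minimum, by 1.5 kcal/mol. For the second model, going from the gas phase to the SMD (solvation model based on density) continuum model of acetonitrile at B3LYP-D3(BJ)/def2-SVP, in electronic energy, moves the barrier, counted from the reactant at its lowest located minimum, by 0.5 kcal/mol, which counts as about the same. Turning to toluene, going from the gas phase to a conductor-like polarizable continuum model of toluene at B3LYP-D3(BJ)/def2-SVP, in electronic energy, moves the barrier, counted from the reactant at its lowest located minimum, by 0.8 kcal/mol, which counts as about the same, and going from the gas phase to the SMD (solvation model based on density) continuum model of toluene at B3LYP-D3(BJ)/def2-SVP, in electronic energy, moves the barrier, counted from the reactant at its lowest located minimum, by 0.0 kcal/mol, which counts as about the same.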